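Here is the step as drawn: `OC1CC[N:6](CC1)CCNc1c(C)cc(nn1)-c1ccccc1.[CH3:1][Br:4]>>Cc1cc(-c2ccccc2)nnc1NCC[N@+:6]1([CH3:1])CC[C@H](O)CC1.[Br-:4]`. Start with what sits around the reacting atoms. N6 is the nitrogen of a six-membered ring, and a hydroxyl group sits on the ring carbon opposite N6. The third substituent on N6 is a two-carbon chain. That chain ends in a second amine nitrogen, attached to a six-membered ring with two adjacent ring nitrogens, a methyl group and a phenyl group. So N6 carries three carbons and no hydrogen. C1 is a methyl carbon, with three hydrogens and Br4 on it.

As drawn, the step is a substitution of halide by a tertiary amine.

One bond forms, N6-C1, and one breaks, C1-Br4. In the product N6 carries four carbons and a formal positive charge, and Br4 is a bromide anion. The hydroxyl group and the chain's other nitrogen are the same on both sides.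

What do the two changing bonds look like at the saddle point? The optimised transition state has N6-C1 measuring 2.00 Å and C1-Br4 at 2.42 Å at the saddle. For comparison, the calculation gives C1-Br4 at 1.94 Å at the path's start and an N6-C1 distance of 1.50 Å at the end of the path.

Distances are one measure, and bond orders are another. Here, GFN2-xTB yielded charges and Wiberg bond orders. How much bonding does each of the two carry at the transition state? The computed values are an N6-C1 bond order of 0.34 at the transition state and a C1-Br4 bond order of 0.60.

Which partner gives up electrons, and which takes them? In the calculation, the substrate has given up charge at the transition state, and the bromomethane has taken up charge at the transition state.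

Now the practical question: how large is the barrier? Both energies and geometries stem from the neural network potential OrbMol v2. For the energy, the measure is gas-phase free energy (low modes treated after Grimme, 1 atm and 298 K), from the separated molecules, if nothing else is said. The step comes out with a 33.4 kcal/mol barrier. The path began from one starting conformer. The potential stands in for ωB97M-V/def2-TZVPD.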